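`[O:1]=[CH2:5].C/N=[CH:9]/C`

Student: How high is the barrier when the C9-H9 bond of `C/[CH:9]=N/C` adds across `[CH2:5]=[O:1]`, and what does the transition state look like?

Tutor: Let us begin with what a forecaster thought on seeing only the drawn structures. The forecaster pictured a single event in a tight ring of reacting atoms, with the hydrogen expected to move as a hydride from one carbon to the other. It reasoned that the partial bonds in such a ring would be bent and weak, since all of them would compete for the same small region of space. The forecaster thought that the nitrogen and the methyl group on the imine carbon would steady the positive character expected to develop there. It reasoned that the carbonyl partner should be an electrophilic and open one, and that both features should bring the barrier down somewhat. Even so, the forecaster expected a high barrier, of the kind it thought usual for an unassisted transfer through four centres. For the geometry, the forecaster expected the hydrogen roughly midway and somewhat closer to the carbon it leaves, because it assumed that the carbon-oxygen bond would lag. The forecaster concluded that the transition state would be central.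

Now the structures themselves. To fix the names, partner A is `C/[CH:9]=N/C`, which bears C9 and H9, and partner B is `[CH2:5]=[O:1]`, which bears O1 and C5. In the product `C/N=[C:9](/C)[O:1][CH3:5]`, C9 is joined to O1 and the former H9 sits on C5. The bond C9-H9 breaks, while C5-H9 forms and C9-O1 forms. At the saddle point the reacting atoms O1, C9, H9 and C5 make a ring of four atoms.

Take the departing hydrogen as the opening question. The bond it leaves starts with a C9-H9 distance of 1.11 Å at the reactant end of the path, and the optimised saddle point has a C9-H9 distance of 1.59 Å at the transition state. On that stretch, the forecast of 1.32 Å for C9-H9 came out 0.27 Å too short. The receiving carbon is the next thing to look at, and there the calculation finds a C5-H9 distance of 1.28 Å, to be set beside a C5-H9 distance of 1.11 Å at the product end of the path. The blind forecast of 1.50 Å for C5-H9 at the transition state came out 0.22 Å too long. The remaining contact of the ring shows a C9-O1 distance of 2.15 Å.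

How far has each bond come? One note on definitions: the charges are IAO charges and the bond orders are of Wiberg's kind, in the IAO basis, at B3LYP-D3(BJ)/def2-SVP. In these terms, C9-H9 has covered 73% of the way to its product bond order at the transition state, and C5-H9 has covered 62% of the way to its product bond order. For the carbon-oxygen contact, C9-O1 has covered 23% of the way to its product bond order. Over the whole set, the three forming and breaking bonds have made 53% of their change in bond order on average. Concerning the position of the saddle point along the path, the blind forecast that the transition state would be central holds: the transition state is central.

What does the climb cost? A word on conventions is needed here: energies are given in electronic energy at ωB97M-V/def2-TZVP//B3LYP-D3(BJ)/def2-SVP in the gas phase, unless something else is named, and a barrier is counted from the separated molecules. Splitting the climb into its parts at the level of the geometry, the 48.2 kcal/mol of electronic energy to distort partner A, the 18.4 kcal/mol of electronic energy to distort partner B and the electronic interaction energy of -9.7 kcal/mol between them add up to the barrier of 56.9 kcal/mol in electronic energy above the separated molecules at B3LYP-D3(BJ)/def2-SVP in the gas phase. The energy refined on that geometry is a barrier in electronic energy above the separated molecules at ωB97M-V/def2-TZVP//B3LYP-D3(BJ)/def2-SVP in the gas phase that comes to 62.0 kcal/mol. For the height of the climb, the blind forecast of 45.0 kcal/mol for the barrier in electronic energy above the separated molecules at ωB97M-V/def2-TZVP//B3LYP-D3(BJ)/def2-SVP in the gas phase came out 17.0 kcal/mol too low.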